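Let us start with what the forecaster could see, and what not. On the board were the two drawn reactants, the two drawn products, the bonds that change, and the method and medium of the calculation. No energy, no length and no bond order was on view. The reaction is `[BH3-:9][NH3+:8].C[C:7](CC(F)F)=[O:1]>>[BH2:9][NH2:8].C[C@H:7](CC(F)F)[OH:1]`. To fix names, partner A is `[BH3-:9][NH3+:8]`, which bears B9, H8, N8 and H9, and partner B is `C[C:7](=[O:1])CC(F)F`, which bears O1 and C7.

From the drawing alone we read the bookkeeping. H9 sits on B9 and ends on C7: B9-H9 breaks and H9-C7 forms. H8 sits on N8 and ends on O1: H8-N8 breaks and H8-O1 forms. Partner B carries a methyl group on C7 and, on the other side, a methylene group that bears a difluoromethyl group.

Now the forecast. The forecaster pictured both hydrogens moving in a single cyclic event. It reasoned that the two transfers suit each other in polarity, so that charge separation would stay small and the barrier would be neither high nor trivial. The forecaster thought the methyl group on the carbonyl carbon would slow hydride attack somewhat. It reasoned that the difluoromethyl group should pull density away and make that carbon a better target, so the barrier should come below that of a plain dialkyl ketone. The forecaster expected the boron-hydrogen bond to be stretched beyond its normal length at the saddle point, and it expected the new carbon-hydrogen bond to be still long there. On the look of the saddle point, the forecaster guessed a central transition state.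

We turn to the optimised geometry and take the hydride side of it. At the start we have a B9-H9 distance of 1.23 Å at the reactant end of the path. The saddle point shows a B9-H9 distance of 1.37 Å at the transition state. On that stretch of the boron-hydrogen bond: the forecast of 1.35 Å for B9-H9 is 0.02 Å shorter than the calculated value and counts as a hit. The partner bond of the same hydrogen comes next. The optimised saddle point has an H9-C7 distance of 1.37 Å, and the path ends with an H9-C7 distance of 1.11 Å at the product end of the path. The blind forecast of 1.45 Å for H9-C7 at the transition state is 0.08 Å longer than the calculated value and counts as a hit.

For the proton side, the calculation finds an H8-N8 distance of 1.15 Å and an H8-O1 distance of 1.38 Å.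

Lengths tell us where the atoms are; how far have the bonds themselves come? A word on conventions here: bond orders are Wiberg bond orders in the IAO basis and charges are IAO charges, at B3LYP-D3(BJ)/def2-SVP. For the hydride, B9-H9 has covered 48% of the way to its product bond order at the transition state, and H9-C7 has covered 46% of the way to its product bond order. For the proton, H8-O1 has covered 31% of the way to its product bond order, and H8-N8 has covered 31% of the way to its product bond order. Setting the two breaking bonds side by side, at the transition state, H8-N8 is less advanced than B9-H9. Over the whole set, on average the four forming and breaking bonds stand at 39% of their change in bond order at the transition state. As for where that places the saddle point, the blind forecast that the transition state would be central does not hold: this is an early transition state.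

Electrons move between the partners as well: partner A has given up 0.28 e of charge at the transition state. On the carbonyl oxygen we see -0.43 e on O1 at the reactant end of the path and -0.57 e on O1 at the transition state.

What remains is the height of the climb. Before any energy goes on the board, the convention: unless something else is named, an energy here is an electronic energy with zero-point energy at ωB97M-V/def2-TZVP on geometries from B3LYP-D3(BJ)/def2-SVP in the gas phase, and a barrier is counted from the complex of the two partners. Splitting the saddle point into its two bent pieces, the calculation asks for 19.9 kcal/mol of electronic energy to distort partner A into its transition-state shape at B3LYP-D3(BJ)/def2-SVP in the gas phase. The ketone needs 17.5 kcal/mol of electronic energy to distort partner B into its transition-state shape at B3LYP-D3(BJ)/def2-SVP in the gas phase. Set against these stands an electronic interaction energy of -40.1 kcal/mol between the two distorted partners at the transition state at B3LYP-D3(BJ)/def2-SVP in the gas phase. For the step from end to end we have a reaction energy of -13.2 kcal/mol in electronic energy with zero-point energy between the minima at the two ends of the path at ωB97M-V/def2-TZVP//B3LYP-D3(BJ)/def2-SVP in the gas phase. Finally the computed climb is a barrier in electronic energy with zero-point energy above the complex of the two partners at ωB97M-V/def2-TZVP//B3LYP-D3(BJ)/def2-SVP in the gas phase that comes to 14.7 kcal/mol. Concerning this height, the blind forecast of 20.0 kcal/mol for the barrier in electronic energy with zero-point energy above the complex of the two partners at ωB97M-V/def2-TZVP//B3LYP-D3(BJ)/def2-SVP in the gas phase lies 5.3 kcal/mol over the calculated value.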